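Which bonds have to be made and broken to take `CC[N+:1](=[CH2:7])[O-:5].N#CC[N:8]=[CH2:3]>>CC[N:1]1[CH2:7][N:8](CC#N)[CH2:3][O:5]1` from left to right?

As drawn, from left to right, this step is a 1,3-dipolar cycloaddition of a nitrone to an imine.

Two bonds have to be made: C7-N8 and O5-C3. Nothing has to be broken outright: every reacting atom keeps the neighbours it has on the left. Two double bonds give way in the same step: C7-N1 drops to a single bond, and N8-C3 drops to a single bond.

Take the two molecules one at a time. The nitrone, `CC[N+:1](=[CH2:7])[O-:5]`, has N1 at its centre. N1 carries a formal positive charge, an ethyl group, a double bond to the methylene carbon C7 and a single bond to O5, and O5 carries the formal negative charge. C7 and O5 are the two ends of a three-atom unit, and these ends are where the new bonds arrive. N1-O5 is drawn as a single bond on both sides of the arrow.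

The imine, `N#CC[N:8]=[CH2:3]`, offers a two-atom unit: the double bond between N8 and the methylene carbon C3. N8 also carries a cyanomethyl group, and its cyano group stays untouched through the step. The pairing crosses the two units: the carbon end of the nitrone meets the nitrogen of the imine, and the oxygen end meets the imine's carbon.

What comes out is `CC[N:1]1[CH2:7][N:8](CC#N)[CH2:3][O:5]1`, a neutral five-membered ring of N1, C7, N8, C3 and O5, with both formal charges gone. N1 keeps its ethyl group, N8 now has three carbon neighbours, and O5 now links N1 to C3.

On geometries from B3LYP-D3(BJ)/def2-SVP throughout: electronic energies in the gas phase, with barriers from the separated molecules.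

Between B3LYP/def2-SVP and B3LYP-D3(BJ)/def2-SVP this step's barrier moves by -7.6 kcal/mol: from 9.9 kcal/mol to 2.3 kcal/mol.

In its class, 47 steps computed alike, the same change comes to -8.0 kcal/mol in the median and to between -8.9 kcal/mol and -6.7 kcal/mol in eight of ten: this step lies inside that span.

Add the class's median to a barrier at B3LYP/def2-SVP: in eight of ten or more of these steps the sum lay within 1.3 kcal/mol of the barrier at B3LYP-D3(BJ)/def2-SVP; on a next step of the class allow for as much.

For this step too the sum came within the allowance: 1.9 kcal/mol, 0.4 kcal/mol from its barrier at B3LYP-D3(BJ)/def2-SVP; with nothing added the two barriers lie 7.6 kcal/mol apart; this step is itself among the 47 steps counted.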